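`COc1cccc([C:2](=[CH2:1])[CH2:6][O:8][C:9](C)=[S:3])c1`

The ring of atoms in which the bonds change has six members, S3, C9, O8, C6, C2 and C1, and it is open between S3 and C1 on the left of the reaction as drawn: `COc1cccc([C:2](=[CH2:1])[CH2:6][O:8][C:9](C)=[S:3])c1>>COc1cccc([C:2]([CH2:1][S:3][C:9](C)=[O:8])=[CH2:6])c1`. The step drawn here, read from left to right, is a [3,3] rearrangement of an O-allylic thiono compound to the S-allylic thiolo compound, drawn as one step. The reactant, `[CH2:1]=[C:2]([CH2:6][O:8][C:9](C)=[S:3])c1cccc(OC)c1`, is an ester of the acetate type in which sulfur replaces the carbonyl oxygen: S3 is the thiocarbonyl sulfur on C9, and O8 links C9 to the allylic methylene carbon C6. The alkene of the reactant lies between C2 and its terminal methylene carbon C1. The product, `[CH2:6]=[C:2]([CH2:1][S:3][C:9](C)=[O:8])c1cccc(OC)c1`, is an isomer of the reactant and a thiol ester of acetic acid: O8 is now the carbonyl oxygen on C9, and S3 links C9 to the allylic methylene carbon C1. The new bond is S3-C1, joining the sulfur to the terminal alkene carbon. The bond that is lost is O8-C6, between the ester oxygen and the methylene carbon. C9-O8 rises to a double bond and S3-C9 drops to a single bond, which turns the thiocarbonyl group into a carbonyl group. C2-C1 drops to a single bond and C6-C2 rises to a double bond, which places the alkene on the other arm of C2, with C6 as its terminal methylene carbon. C9 carries a methyl group. C2 carries a phenyl ring with a methoxy group in the meta position. C1 and C6 are both unsubstituted methylene carbons. For both reaction energies the reactant side's energy is taken off the product side's: a difference between the reactant and the product, each at its lowest located minimum; the level is B3LYP-D3(BJ)/def2-SVP in the gas phase, for geometries and harmonic frequencies too; the class is one in which one molecule becomes another; 298.15 K, every species an ideal gas at 1 atm. The electronic reaction energy of this step, -14.5 kcal/mol, becomes -15.2 kcal/mol in free energy: the correction amounts to -0.7 kcal/mol. This correction is made of -0.8 kcal/mol in zero-point energy and thermal enthalpy and +0.1 kcal/mol in the entropy term. Over 14,077 computed steps of every class in which one molecule becomes another (up to 26 non-hydrogen atoms), the median correction is 0.0 kcal/mol, four in five from -1.7 kcal/mol to +2.8 kcal/mol; so a step of no known class is estimated by its electronic reaction energy unchanged, with 2.8 kcal/mol as the margin. Within the class, over 344 counted steps, the correction has its median at -1.0 kcal/mol; -1.8 kcal/mol to -0.2 kcal/mol holds four of five; the step told here stands inside that range. For a further step of the class: take 1.0 kcal/mol off its electronic reaction energy to obtain the one in free energy; margin 0.8 kcal/mol, that range's farthest reach from its median; it is the correction's spread that the margin measures: how accurate the reaction energy is at this level is another matter. On this step the coarser rule adds nothing: -14.5 kcal/mol against -15.2 kcal/mol computed, 0.7 kcal/mol apart, inside the coarser rule's margin of 2.8 kcal/mol. By the class's rule the estimate is -14.5 kcal/mol less 1.0 kcal/mol, or -15.5 kcal/mol: a gap of 0.3 kcal/mol to the computed -15.2 kcal/mol, inside that rule's margin of 0.8 kcal/mol; on this step the class's rule is the closer of the two.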